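Question: for the double hydrogen transfer from `CCCN` to `C=CO`, what barrier and what transition-state geometry does a reading of the structures alone suggest, and what does the calculation give?

The forecaster could see the drawn structures, the list of bonds that change, the method and the medium. It could see no energy, no distance and no bond order. The labelled reaction is `O[CH:7]=[CH2:4].C[CH2:5][CH2:8]N>>C/[CH:5]=[CH:8]/N.O[CH2:7][CH3:4]`. The amine carries H5 on C5 and H8 on C8, and C8 also bears the amino group. In the enol, C7 bears the hydroxyl group and C4 is the methylene end. Between the reactants and the products, C7-H8 forms and C4-H5 forms, while H8-C8 breaks and H5-C5 breaks. C8-C5 rises to a double bond, and C7-C4 drops to a single bond. The six reacting atoms form a ring at the transition state. The products are `C/C=C/N` and `CCO`.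

The forecaster reasoned that as many carbon-hydrogen bonds are made as are lost and that a double bond merely changes its place. It therefore expected the two sides to be roughly level in energy. From that balance it expected a central transition state. On the substituents, the forecaster argued that nitrogen would steady positive charge on C8, so that H8 should leave with hydride character toward the oxygen-bearing carbon. The forecaster pictured H5 as proton-like, and it thought that C4 would be the natural place for it. The forecaster held that this pairing of polarities should ease the step. It still expected a high barrier, since four bonds would have to reorganise in one cyclic array. On the two new bonds, the forecaster expected the transfer of H8 to be the less advanced one, so that the contact of C7 with H8 should be the longer and that of C4 with H5 the shorter.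

Now the calculation, beginning with the geometry. The saddle point shows lengths of 1.25 Å for C7-H8 and 1.61 Å for C4-H5 and 1.53 Å for H8-C8 and 1.24 Å for H5-C5 at the transition state. For the two new bonds side by side, C4-H5 at the transition state, 1.61 Å, is longer than C7-H8, 1.25 Å. For the two bonds that are given up, H5-C5 at the transition state, 1.24 Å, is shorter than H8-C8, 1.53 Å.

How far has each bond come? A word on the measures is needed: the bond orders are of Wiberg's kind, in the IAO basis and the charges are IAO charges, at B3LYP-D3(BJ)/def2-SVP on the data set's geometries. For the transfer of H8, C7-H8 has made 64% of its change in bond order at the transition state, and H8-C8 has made 66% of its change in bond order. For the transfer of H5, C4-H5 has made 32% of its change in bond order, and H5-C5 has made 34% of its change in bond order. On the new bonds the calculation finds that at the transition state, C4-H5 is less advanced than C7-H8. Over all four, the four forming and breaking bonds have made 49% of their change in bond order on average at the transition state, and the calculation gives a synchronicity of 0.78 at the transition state. The carbon skeleton shows C8-C5 with a bond order of 1.23 at the transition state and C7-C4 with a bond order of 1.30. Among the charges, the calculation gives a charge of -0.44 e on C4 and a charge of -0.04 e on C8.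

How high is the saddle point? For the energies, the level is B3LYP-D3/TZVP in the gas phase and the energies are given in electronic energy, unless something else is named; a barrier is counted from the separate reactants, each as the data set optimised it on its own. The energies are the RGD1 data set's own, at B3LYP-D3/TZVP; the set assigned the saddle point to this reaction with a trained classifier and reports no path followed from it at a DFT level; bond orders and charges are ours, at B3LYP-D3(BJ)/def2-SVP on the data set's geometries. The calculation gives a barrier of 48.2 kcal/mol in electronic energy at B3LYP-D3/TZVP in the gas phase (above the separate reactants, each as the data set optimised it on its own). For the balance of the two sides it gives a reaction energy of -4.0 kcal/mol in electronic energy at B3LYP-D3/TZVP in the gas phase (between the molecules of the two sides, each as the data set optimised it on its own). For the back reaction it gives a reverse barrier of 52.2 kcal/mol in electronic energy at B3LYP-D3/TZVP in the gas phase (above the separate products, each as the data set optimised it on its own).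

The verdicts come item by item. On the height: the blind forecast of 36.0 kcal/mol for the barrier in electronic energy at B3LYP-D3/TZVP in the gas phase (above the separate reactants, each as the data set optimised it on its own) came out 12.2 kcal/mol too low. On the position of the saddle point: the blind forecast that the transition state would be central holds: the saddle point is central. On the bond to the oxygen-bearing carbon: the blind forecast of 1.46 Å for C7-H8 at the transition state came out 0.21 Å too long. On the bond to the methylene end: the forecast of 1.38 Å for C4-H5 came out 0.23 Å too short.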